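`C[C:4](C)=[S+:3][O-:5].CC(=O)OCC[C:9]#[CH:7]`

Two bonds have to be made, C4-C7 and O5-C9, and we read them off the step as drawn: `C[C:4](C)=[S+:3][O-:5].CC(=O)OCC[C:9]#[CH:7]>>CC(=O)OCC[C:9]1=[CH:7][C:4](C)(C)[S:3][O:5]1`. On the left, C4 carries two methyl groups and a double bond to S3, which bears a formal positive charge, and O5 on sulfur bears the formal negative charge. In the other reactant, C7 is the terminal carbon with its hydrogen, and C9 carries the chain that ends in the acetate ester group. No drawn bond breaks, but C4-S3 drops to a single bond, and the triple bond C7-C9 is a double bond in the product. The product has a five-membered ring of C9, C7, C4, S3 and O5. The step drawn here, read from left to right, is a 1,3-dipolar cycloaddition of a sulfine (a thiocarbonyl oxide) to an alkyne.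

At the saddle point the reacting atoms form a ring of five atoms. The saddle point and the minima on both sides are optimised at B3LYP-D3(BJ)/def2-SVP in the gas phase, and every other level we write down is a single point on those geometries. How high is this saddle point at each level? How far does the number differ from one level to the next? What does the reaction energy come to at each of them?

One convention for the board: what follows is electronic energy at B3LYP-D3(BJ)/def2-SVP in the gas phase, with each barrier counted from the separated molecules, wherever nothing else is named. The calculation starts us with the dispersion term: at B3LYP-D3(BJ)/def2-SVP, in electronic energy, the D3(BJ) dispersion term lowers the barrier, counted from the separated molecules, by 10.7 kcal/mol. Now we keep the saddle point and the minima as they stand and turn to the single points. From B3LYP-D3(BJ)/def2-SVP to M06-2X/6-311+G(d,p)//B3LYP-D3(BJ)/def2-SVP the barrier, counted from the separated molecules, rises by 6.7 kcal/mol; both barriers are in electronic energy in the gas phase. The next entry on our list is this: from B3LYP-D3(BJ)/def2-SVP to PBE0-D3(BJ)/def2-TZVP//B3LYP-D3(BJ)/def2-SVP the barrier, counted from the separated molecules, rises by 9.6 kcal/mol; both barriers are in electronic energy in the gas phase. The final two levels share a functional and differ in basis set. For the first of them, from B3LYP-D3(BJ)/def2-SVP to ωB97X-D/6-311+G(d,p)//B3LYP-D3(BJ)/def2-SVP the barrier, counted from the separated molecules, rises by 10.1 kcal/mol; both barriers are in electronic energy in the gas phase. For the second, from B3LYP-D3(BJ)/def2-SVP to ωB97X-D/def2-SVP//B3LYP-D3(BJ)/def2-SVP the barrier, counted from the separated molecules, rises by 6.0 kcal/mol; both barriers are in electronic energy in the gas phase.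

Now the heights themselves, in the order we have used, as the calculation has them: the barrier in electronic energy above the separated molecules in the gas phase, always with the saddle point and the minima on both sides as optimised at B3LYP-D3(BJ)/def2-SVP, comes to 10.7 kcal/mol at B3LYP-D3(BJ)/def2-SVP, 21.4 kcal/mol at B3LYP/def2-SVP, 17.4 kcal/mol at M06-2X/6-311+G(d,p), 20.3 kcal/mol at PBE0-D3(BJ)/def2-TZVP, 20.8 kcal/mol at ωB97X-D/6-311+G(d,p) and 16.7 kcal/mol at ωB97X-D/def2-SVP.

The two ends of the path are a separate question, so we start a fresh column on the board. For the step as drawn, the calculation arrives at a -63.2 kcal/mol reaction energy at B3LYP-D3(BJ)/def2-SVP in the gas phase, in electronic energy, between the separate, relaxed molecules of the two sides. Beneath it we write a -53.3 kcal/mol reaction energy at B3LYP/def2-SVP//B3LYP-D3(BJ)/def2-SVP in the gas phase, in electronic energy, between the separate, relaxed molecules of the two sides. The next line carries a -60.0 kcal/mol reaction energy at M06-2X/6-311+G(d,p)//B3LYP-D3(BJ)/def2-SVP in the gas phase, in electronic energy, between the separate, relaxed molecules of the two sides, and then comes a -50.9 kcal/mol reaction energy at PBE0-D3(BJ)/def2-TZVP//B3LYP-D3(BJ)/def2-SVP in the gas phase, in electronic energy, between the separate, relaxed molecules of the two sides. The column goes on with a -57.5 kcal/mol reaction energy at ωB97X-D/6-311+G(d,p)//B3LYP-D3(BJ)/def2-SVP in the gas phase, in electronic energy, between the separate, relaxed molecules of the two sides. Its final line holds a -66.8 kcal/mol reaction energy at ωB97X-D/def2-SVP//B3LYP-D3(BJ)/def2-SVP in the gas phase, in electronic energy, between the separate, relaxed molecules of the two sides. Outside that comparison, ωB97M-V/def2-TZVP, which benchmarks usually find more accurate, gives this step a barrier of 22.6 kcal/mol and a reaction energy of -50.5 kcal/mol on the same geometries.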